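Look first at what sits on the reacting atoms. The acetoxy member is drawn as `CC(=O)O/[CH:1]=[CH:7]/[CH:5]=[CH2:4].FC(F)[CH:6]=[O:2]>>CC(=O)O[C@@H:1]1[CH:7]=[CH:5][CH2:4][C@H:6](C(F)F)[O:2]1`. The 2-furyl member keeps the aldehyde `[O:2]=[CH:6]C(F)F` and carries the diene `[CH2:4]=[CH:5]/[CH:7]=[CH:1]/c1ccco1`. In each member C4-C6 forms at the unsubstituted methylene end of the diene, and C1-O2 forms at the other end. The group that differs stands on C1, an atom that gains a bond to O2.

The forecaster reasoned that the ester oxygen would share its lone pair with the acyl carbonyl, so its donation into the diene would be blunted. It reasoned that the 2-furyl group would extend the conjugated system and should raise the diene's frontier level further. The forecaster argued that positive charge at C1 would spread across the furan ring. The forecaster expected the 2-furyl member to have the lower barrier and guessed a size for the gap.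

The level is ωB97M-V/def2-TZVP//B3LYP-D3(BJ)/def2-SVP in the gas phase, the energies are given in electronic energy and a barrier is counted from the separated molecules, unless something else is named. The blind forecast that the 2-furyl member would have the lower barrier does not hold: the barrier in electronic energy above the separated molecules at ωB97M-V/def2-TZVP//B3LYP-D3(BJ)/def2-SVP in the gas phase for the acetoxy member, 14.3 kcal/mol, is lower than that for the 2-furyl member, 16.9 kcal/mol. On the size of the gap, the blind forecast of 2.0 kcal/mol for the gap by which the 2-furyl member would lie below the other, both barriers taken in electronic energy above the separated molecules at ωB97M-V/def2-TZVP//B3LYP-D3(BJ)/def2-SVP in the gas phase, came out 4.6 kcal/mol too large. Put as one figure, the barrier in electronic energy above the separated molecules at ωB97M-V/def2-TZVP//B3LYP-D3(BJ)/def2-SVP in the gas phase of the acetoxy member lies 2.6 kcal/mol below that of the 2-furyl member.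

Now the transition states, where the reacting atoms of each member form a ring of six atoms, endo as to the difluoromethyl group. The bond orders are of Wiberg's kind, in the IAO basis, at B3LYP-D3(BJ)/def2-SVP. The group stands on C1. The next bond to ask about is C1-O2. The two members are about the same in the mean share of their change in bond order that the two forming bonds have made and the share of its change in bond order that C1-O2 has made, all at the transition state.

The other new bond is C4-C6, at the far end of the diene. For this bond, the share of its change in bond order that C4-C6 has made at the transition state of the acetoxy member, 46%, is smaller than that at the transition state of the 2-furyl member, 54%. C4-C6 is further along than C1-O2 at the transition state of the acetoxy member, and at the transition state of the 2-furyl member, C4-C6 is further along than C1-O2. On how evenly the two bonds change, the synchronicity at the transition state of the acetoxy member, 0.70, is larger than that at the transition state of the 2-furyl member, 0.59. As for the position on the path, the transition state is early in both members.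

The step ends in the six-membered ring `CC(=O)O[C@@H]1C=CC[C@H](C(F)F)O1` for the acetoxy member and `FC(F)[C@@H]1CC=C[C@H](c2ccco2)O1` for the 2-furyl member. Between these two ends, the reaction energy in electronic energy between the separate, relaxed molecules of the two sides at ωB97M-V/def2-TZVP//B3LYP-D3(BJ)/def2-SVP in the gas phase for the 2-furyl member, -28.9 kcal/mol, is higher than that for the acetoxy member, -38.6 kcal/mol. For the method that supplied the geometries, the barrier in electronic energy above the separated molecules at B3LYP-D3(BJ)/def2-SVP in the gas phase for the 2-furyl member, 11.2 kcal/mol, is higher than that for the acetoxy member, 9.0 kcal/mol.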